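How high is the barrier when this azide closes to a ring, and how far does that figure vary?

Start with what the drawing gives you: `C/[C:4]([N:7]=[N+:6]=[N-:2])=[N:5]\c1ccc(-c2cccc(F)c2)cc1>>C[c:4]1[n:7][n:6][n:2][n:5]1-c1ccc(-c2cccc(F)c2)cc1`. Take C4 in the reactant. It carries a methyl group, the azide chain through N7, and a double bond to N5. N5 in turn carries the aryl group: a phenyl ring with a second phenyl ring at its para position, and that outer ring bears a fluorine meta to the link between the rings. Now follow the chain outward from C4. N7 is double-bonded to N6, N6 bears a formal positive charge and is double-bonded to N2, and N2 stands at the end with a formal negative charge.

Next, trace a path from N2 back through N6 and N7 to C4 and on to N5. The two ends of that path are N2 and N5, and a bond between them closes a ring running C4, N7, N6, N2, N5. The product `C[c:4]1[n:7][n:6][n:2][n:5]1-c1ccc(-c2cccc(F)c2)cc1` is that closed form: a tetrazole, a five-membered ring of one carbon and four nitrogens. Nothing leaves and nothing is added, so reactant and product are isomers. One bond forms, N5-N2, and no bond breaks as drawn. The drawn double bond at C4 changes partner: N5-C4 drops to a single bond and C4-N7 rises to a double bond, while N7-N6 drops to a single bond. The formal charges on N6 and N2 are gone from the drawing of the product, and N5 now stands in the ring with the aryl group still on it, while C4 keeps its methyl group.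

Now for the height of the saddle point between these two structures. Each number in a solvent rests on single points at the gas-phase geometries, in electronic energy at B3LYP-D3(BJ)/def2-SVP, and is set against the gas phase; the barrier is counted from the minimum at the reactant end of the path; up to 0.5 kcal/mol counts as about the same. The calculation finds a barrier of 14.2 kcal/mol in the gas phase for the closure of this ring. Acetonitrile lowers the barrier by 0.6 kcal/mol in the conductor-like model and lowers it by 1.3 kcal/mol in SMD. Toluene lowers the barrier by 0.3 kcal/mol in the conductor-like model and lowers it by 1.0 kcal/mol in SMD: the first counts as about the same as in the gas phase. In the conductor-like model the barrier comes out about the same in acetonitrile and in toluene: 0.3 kcal/mol apart. By charge is meant the IAO charge. The labelled atoms are C4, its neighbours N5 and N7, and the azide nitrogens N6 and N2; at them N5-N2 forms, C4-N7 rises to a double bond, and N5-C4 and N7-N6 drop to single bonds. Signs aside, the labelled atoms bear 0.26 e less charge at the transition state than at the reactant end of the path. Of every 100 steps computed alike whose labelled atoms bear over 0.10 e less charge, signs aside, at the transition state, acetonitrile in the conductor-like model lowers the barrier in 31, leaves it about the same in 35 and raises it in 34: this step is one of the 31 with the lower barrier; in SMD acetonitrile lowers this step's barrier.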